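Start with what the drawing shows at the reacting atoms: `COC(=O)C[N+:4](=[CH2:2])[O-:6].N#CC[CH:7]=[CH2:5]>>COC(=O)C[N:4]1[CH2:2][CH2:5][C@H:7](CC#N)[O:6]1`.

As drawn, from left to right, this step is a 1,3-dipolar cycloaddition of a nitrone to an alkene.

The nitrone is the left-hand molecule, and its reacting unit is three atoms long: C2, N4, O6. C2 is a bare methylene end, bearing two hydrogens and doubly bonded to N4. N4 carries the formal positive charge and, as its third substituent, a methylene group that leads on to a methyl ester. That ester sits one carbon away from N4 and has no bond on the list of changes. O6 is a terminal oxygen with the formal negative charge, singly bonded to N4, with nothing else on it.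

The alkene is the right-hand molecule, an open chain of four carbons ending in a cyano group. C5 is its terminal methylene end, bearing two hydrogens. C7 bears one hydrogen and a cyanomethyl group, which puts the cyano group one carbon away from C7.

Two bonds form, each joining an end of the nitrone unit to an end of the alkene. C2-C5 is a new bond between the two methylene carbons. O6-C7 is a new bond from the oxygen to the substituted alkene carbon. C2-N4 drops to a single bond. C5-C7 drops to a single bond. At the saddle point the reacting atoms form a ring of five atoms, and the transition state is exo.

The product has a new five-membered ring of N4, C2, C5, C7 and O6, and its formal charges are gone. N4 keeps the ester arm, and C7 now bears O6, the cyanomethyl group and one hydrogen, as a stereocentre drawn in one configuration.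

On geometries from B3LYP-D3(BJ)/def2-SVP throughout: electronic energies in the gas phase, with barriers from the complex of the two partners. The two molecules first bind to a complex that lies 6.3 kcal/mol below them at M06-2X/def2-TZVP; from the separated molecules the saddle point stands at 7.8 kcal/mol: the barriers here count from the complex, where the climb starts.

From M06-2X/def2-TZVP to ωB97M-V/def2-TZVP this step's barrier goes from 14.1 kcal/mol to 13.5 kcal/mol: by -0.6 kcal/mol. That move has a median of -0.7 kcal/mol in its class (386 steps computed alike) and runs from -1.1 kcal/mol to -0.1 kcal/mol in eight of ten: this step lies inside that span. Add the class's median to a barrier at M06-2X/def2-TZVP: in eight of ten or more of these steps the sum lay within 0.6 kcal/mol of the barrier at ωB97M-V/def2-TZVP; on a next step of the class allow for as much. For this step the sum is 13.4 kcal/mol and the barrier at ωB97M-V/def2-TZVP 13.5 kcal/mol: 0.1 kcal/mol apart, within the allowance; with nothing added the two barriers lie 0.6 kcal/mol apart; this step is one of the 386 steps counted.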